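Here is the step for today, and you see exactly what the forecaster saw: `[CH:6]#[N+:2][CH2-:3].CC(=O)c1ccc([C:7]#[C:9]C)cc1>>CC(=O)c1ccc([C:7]2=[C:9](C)[CH2:3][N:2]=[CH:6]2)cc1`. The forecaster thought first that the carbanion-like carbon C3 would send charge into the triple bond. As drawn, from left to right, this step is a 1,3-dipolar cycloaddition of a nitrile ylide to an alkyne. Partner A is `[CH:6]#[N+:2][CH2-:3]`, which bears N2, C3 and C6, and partner B is `C[C:9]#[C:7]c1ccc(C(C)=O)cc1`, which bears C7 and C9.

Keep that first thought in mind and read the drawing slowly with me. Partner A has N2 between its two carbons, with a formal plus on N2 and a formal minus on C3. Partner B has its triple bond between C7 and C9. C7 carries the aryl ring, and that ring bears an acetyl group in the para position. C9 carries a methyl group. Two bonds form, C6-C7 and C3-C9. The product as drawn holds a five-membered ring. In that product N2 is double-bonded to C6 and single-bonded to C3, while C7 and C9 stay joined by a double bond.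

So what would the aryl ring do? The forecaster reasoned that attack at C9 would place negative charge on C7, where the ring and the acetyl group could spread it. The forecaster reasoned that attack at C7 would leave the charge on the methyl-bearing carbon with nothing to stabilize it. It judged C6 to be the electrophilic end (probably a mistake, as that carbon is usually the nucleophilic end of a simple nitrile ylide) and so expected it to stay at a distance from C7. At the saddle point, C3-C9 should be the shorter contact and C6-C7 the longer one.

How high a climb, then? The forecaster expected a low barrier, since it judged the dipole very reactive and the alkyne activated by the aryl ketone. And what should the transition state look like? The forecaster argued that a low barrier on a strongly exergonic ring closure would mean an early transition state. Both forming bonds should still be long there.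

You now have the whole forecast in front of you, so let us open the calculation. How does the path run? The path runs in one stage.

Before we talk about energies, you need one convention: unless something else is named, an energy here is an electronic energy at ωB97M-V/def2-TZVP on geometries from B3LYP-D3(BJ)/def2-SVP in the gas phase, and a barrier is counted from the complex of the two partners. Now for the height of the climb. On the geometries optimised at B3LYP-D3(BJ)/def2-SVP, the saddle point's and those of the minima on both sides, the barrier in electronic energy above the complex of the two partners in the gas phase comes to 15.4 kcal/mol at B3LYP-D3(BJ)/def2-SVP, 14.3 kcal/mol at B3LYP-D3(BJ)/6-31G(d), 15.8 kcal/mol at M06-2X/6-31G(d), 13.8 kcal/mol at PBE0-D3(BJ)/def2-TZVP and 16.6 kcal/mol at ωB97M-V/def2-TZVP. The blind forecast of 8.0 kcal/mol for the barrier in electronic energy above the complex of the two partners at ωB97M-V/def2-TZVP//B3LYP-D3(BJ)/def2-SVP in the gas phase lies 8.6 kcal/mol under the calculated value. And where does the path end? Past the saddle point comes the product, with a reaction energy of -87.8 kcal/mol in electronic energy between the minima at the two ends of the path at ωB97M-V/def2-TZVP//B3LYP-D3(BJ)/def2-SVP in the gas phase.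

Now go to the saddle point with a ruler and take one contact at a time. The optimised structure has a C6-C7 distance of 2.52 Å at the transition state. The forecast of 2.70 Å for C6-C7 is 0.18 Å longer than the calculated value. Turn to the other contact, and you read a C3-C9 distance of 2.37 Å. The forecast of 2.25 Å for C3-C9 is 0.12 Å shorter than the calculated value and counts as a hit. For scale, take the finished bonds: the path closes with a C6-C7 distance of 1.48 Å at the product end of the path and a C3-C9 distance of 1.51 Å.

Lengths are one measure, and electrons give you others. Charges are IAO charges and bond orders are Wiberg bond orders in the IAO basis, at B3LYP-D3(BJ)/def2-SVP. Orbital energies come from that same level. On the orbital ladder you find the HOMO of partner A at -5.8 eV at B3LYP-D3(BJ)/def2-SVP and the LUMO of partner A at -0.5 eV at B3LYP-D3(BJ)/def2-SVP. Beside them stand the HOMO of partner B at -6.5 eV at B3LYP-D3(BJ)/def2-SVP and the LUMO of partner B at -1.9 eV at B3LYP-D3(BJ)/def2-SVP. Which pairing has the narrower gap? The gap from the HOMO of partner B to the LUMO of partner A at B3LYP-D3(BJ)/def2-SVP, 6.0 eV, is larger than the gap from the HOMO of partner A to the LUMO of partner B at B3LYP-D3(BJ)/def2-SVP, 3.9 eV.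

Now count the charge on each partner at the saddle point. Partner A has given up 0.13 e of charge at the transition state, and partner B has taken up 0.13 e of charge at the transition state.

What remains is the look of the transition state, and bond orders speak to that. For the two new bonds, the saddle point shows a bond order of 0.17 for C6-C7 at the transition state and a bond order of 0.24 for C3-C9. In the partners' own skeletons you read a bond order of 2.51 for C7-C9 and a bond order of 1.44 for N2-C3. How far have the new bonds come on their way to the product? C6-C7 has made 16% of its change in bond order, and C3-C9 has made 24% of its change in bond order. The two forming bonds have made 20% of their change in bond order on average. The blind forecast that the transition state would be early holds: the transition state is early.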